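Which groups sit on the reacting atoms? The step as drawn is `C=CC[N:1]=[N+:2]=[N-:5].C1COC([C:4]#[CH:6])O1>>C=CC[n:1]1[n:2][n:5][cH:6][c:4]1C1OCCO1`. N1 carries the allyl group, a three-carbon chain that ends in a carbon-carbon double bond. N1 stands at one end of the azide, N2 in the middle with the formal positive charge, and N5 at the other end with the formal negative charge. C4 is the inner carbon of the triple bond and bears the dioxolane ring, whose acetal carbon is bonded to two oxygens. C6 is the outer carbon and bears hydrogen.

Which bonds must form? N1-C4 forms and N5-C6 forms. The product is a triazole with a five-membered ring. In it the allyl-bearing N1 is bonded to C4, which bears the dioxolane ring. The step drawn here, read from left to right, is a 1,3-dipolar cycloaddition of an azide to an alkyne.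

How high should the barrier be, and how far down should the step go? The forecaster reasoned that neither partner was strongly activated. It thought that the acetal carbon would leave the triple bond close to an unactivated terminal alkyne, and that the allyl group would be a spectator. The forecaster expected this kind of addition to be slow. It argued that a concerted path would keep the barrier from being very high. It reasoned that having the dioxolane ring next to the allyl group would add a penalty at the saddle point. For the energy of the whole step, the forecaster reasoned that one carbon-carbon pi bond and the cumulated pi system of the azide would be traded for two new sigma bonds and a triazole ring. The forecaster judged such a trade to be strongly exothermic. It assumed that the acetal group would not change that materially.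

What does the calculation say about the climb? Unless something else is named, an energy here is an electronic energy at ωB97M-V/def2-TZVP on geometries from B3LYP-D3(BJ)/def2-SVP in the gas phase and a barrier is counted from the complex of the two partners. On that footing it gives a 20.2 kcal/mol barrier above the complex of the two partners, in electronic energy at ωB97M-V/def2-TZVP//B3LYP-D3(BJ)/def2-SVP in the gas phase. The blind forecast of 25.0 kcal/mol for the barrier in electronic energy above the complex of the two partners at ωB97M-V/def2-TZVP//B3LYP-D3(BJ)/def2-SVP in the gas phase was 4.8 kcal/mol too high.

What becomes of that figure when the kind of energy changes? With zero-point energy the calculation has a 20.2 kcal/mol barrier above the complex of the two partners, in electronic energy with zero-point energy at ωB97M-V/def2-TZVP//B3LYP-D3(BJ)/def2-SVP in the gas phase. Enthalpy gives a 19.1 kcal/mol barrier above the complex of the two partners, in enthalpy at ωB97M-V/def2-TZVP//B3LYP-D3(BJ)/def2-SVP in the gas phase. Free energy with harmonic modes gives a 22.3 kcal/mol barrier above the complex of the two partners, in free energy (harmonic, 1 atm) at ωB97M-V/def2-TZVP//B3LYP-D3(BJ)/def2-SVP in the gas phase. The low modes after Grimme give a 21.6 kcal/mol barrier above the complex of the two partners, in free energy (low modes after Grimme, 1 atm) at ωB97M-V/def2-TZVP//B3LYP-D3(BJ)/def2-SVP in the gas phase.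

The standard state of a free energy names the reference concentration at which every dissolved species is taken to stand. The molar state gives a 22.3 kcal/mol barrier above the complex of the two partners, in free energy (harmonic, 1 M) at ωB97M-V/def2-TZVP//B3LYP-D3(BJ)/def2-SVP in the gas phase. With the Grimme treatment it gives a 21.6 kcal/mol barrier above the complex of the two partners, in free energy (low modes after Grimme, 1 M) at ωB97M-V/def2-TZVP//B3LYP-D3(BJ)/def2-SVP in the gas phase.

What if the geometries stay and the method for the energies is exchanged? Side by side, the barrier in electronic energy above the complex of the two partners in the gas phase, always with the saddle point and the minima on both sides as optimised at B3LYP-D3(BJ)/def2-SVP, comes to 16.9 kcal/mol at B3LYP-D3(BJ)/def2-SVP, 20.7 kcal/mol at M06-2X/6-311+G(d,p), 19.4 kcal/mol at M06-2X/6-31G(d) and 20.2 kcal/mol at ωB97M-V/def2-TZVP. With B3LYP-D3(BJ)/def2-SVP as the reference, M06-2X/6-311+G(d,p)//B3LYP-D3(BJ)/def2-SVP gives a barrier, counted from the complex of the two partners, that is 3.8 kcal/mol higher, in electronic energy in the gas phase. With B3LYP-D3(BJ)/def2-SVP as the reference, M06-2X/6-31G(d)//B3LYP-D3(BJ)/def2-SVP gives a barrier, counted from the complex of the two partners, that is 2.5 kcal/mol higher, in electronic energy in the gas phase.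

Where does the step lead? The path ends with a reaction energy that comes to -72.4 kcal/mol between the minima at the two ends of the path, in electronic energy at B3LYP-D3(BJ)/def2-SVP in the gas phase. The second calculation gives a reaction energy that comes to -74.4 kcal/mol between the minima at the two ends of the path, in electronic energy at ωB97M-V/def2-TZVP//B3LYP-D3(BJ)/def2-SVP in the gas phase. The blind forecast of -55.0 kcal/mol for the reaction energy in electronic energy between the minima at the two ends of the path at ωB97M-V/def2-TZVP//B3LYP-D3(BJ)/def2-SVP in the gas phase was 19.4 kcal/mol too high.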